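Question: how high is the barrier for the shift of the ethynyl group from carbon to oxygen in `C#CC(=C)C(N)=O`, and how does the number depend on the level of theory chosen for the energy?

Answer. Start with the groups around the reacting atoms in `C#[C:3][C:5](=C)[C:6](N)=[O:1]`. C5 carries three neighbours: the ethynyl carbon C3, a terminal methylene group joined by a double bond, and the amide carbon C6. C6 in turn bears the amino group and the carbonyl oxygen O1. In the product `C#[C:3][O:1][C:6](N)=[C:5]=C` the ethynyl group sits on O1, and C5 has become the central carbon of an allene. Reading one structure against the other, C5-C3 breaks and C3-O1 forms. C6-O1 drops to a single bond, and C6-C5 rises to a double bond. C3 therefore travels from C5 to O1 across C6, and at the saddle point the reacting atoms C3, C5, C6 and O1 form a ring of four atoms.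

Two things are open. What does it cost to reach this saddle point? And by how much does the answer differ when the energy is taken at another level on the same stationary points?

A convention comes before any energy: what follows is electronic energy at B3LYP-D3(BJ)/def2-SVP in the gas phase wherever nothing else is named, with each barrier counted from the minimum at the reactant end of the path. For the migration itself the calculation finds a 90.7 kcal/mol barrier in electronic energy above the minimum at the reactant end of the path at B3LYP-D3(BJ)/def2-SVP in the gas phase. The product side belongs to the same question, and there the computed result is a reaction energy in electronic energy between the minima at the two ends of the path at B3LYP-D3(BJ)/def2-SVP in the gas phase that comes to 59.0 kcal/mol.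

Now the other two levels, one by one. The next evaluation yields a 95.0 kcal/mol barrier in electronic energy above the minimum at the reactant end of the path at M06-2X/def2-TZVP//B3LYP-D3(BJ)/def2-SVP in the gas phase, along with a reaction energy in electronic energy between the minima at the two ends of the path at M06-2X/def2-TZVP//B3LYP-D3(BJ)/def2-SVP in the gas phase that comes to 56.2 kcal/mol. Set against the geometry's own level, in electronic energy in the gas phase, the change from B3LYP-D3(BJ)/def2-SVP to M06-2X/def2-TZVP//B3LYP-D3(BJ)/def2-SVP raises the barrier, counted from the minimum at the reactant end of the path, by 4.3 kcal/mol. The remaining evaluation has a 95.6 kcal/mol barrier in electronic energy above the minimum at the reactant end of the path at ωB97M-V/def2-TZVP//B3LYP-D3(BJ)/def2-SVP in the gas phase, and with it a reaction energy in electronic energy between the minima at the two ends of the path at ωB97M-V/def2-TZVP//B3LYP-D3(BJ)/def2-SVP in the gas phase that comes to 59.2 kcal/mol. As for the shift here, in electronic energy in the gas phase, the change from B3LYP-D3(BJ)/def2-SVP to ωB97M-V/def2-TZVP//B3LYP-D3(BJ)/def2-SVP raises the barrier, counted from the minimum at the reactant end of the path, by 4.9 kcal/mol.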